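Student: What happens when the methanethiolate meets this substrate?

Tutor: Which atom does the sulfur bond to, and how high is the barrier to making that bond? Let us read the step as drawn: `O=S(c1ccccc1)(=O)c1c(n(-c2ccccc2)nc1[C:9](/[CH:3]=[CH:4]/c1ccccc1)=O)-c1ccccc1.C[S-:1]>>c1(/[C:9](=[CH:3]\[C@H:4](c2ccccc2)[S:1]C)[O-])nn(c(-c2ccccc2)c1S(=O)(c1ccccc1)=O)-c1ccccc1`

In kind, the step is a conjugate addition of a thiolate to an unsaturated carbonyl compound.

Start on the left. In the methanethiolate, S1 bears the negative charge. In the substrate, C3 and C4 are joined by a double bond. C4 carries a phenyl ring and one hydrogen, and C3 carries one hydrogen and is bonded to the carbonyl carbon C9. C9 sits on a five-membered ring with two adjacent nitrogens, and the ring carbon next to that attachment bears a phenylsulfonyl group.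

Now look at the right. C4-S1 forms, C3-C4 becomes a single bond, C9-C3 becomes double and the bond from C9 to its oxygen becomes single. The oxygen on C9 bears the negative charge there.

That leaves several questions open. How long is the new bond at the saddle point? How far has each of these bonds changed in that structure? Which partner gives up charge? How large is the barrier, and where does the step finish? Both geometries and energies were obtained with the neural network potential OrbMol v2. The potential imitates ωB97M-V with def2-TZVPD. A small network taught on similar steps at the potential's target DFT level corrected both geometries and energies.

Take the length first. The calculation sets C4-S1 at 2.53 Å at the saddle point beside C4-S1 measuring 1.86 Å at the path's end.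

Now the bond orders. For these, Wiberg bond orders and charges were computed with GFN2-xTB. The computed structure carries a C4-S1 bond order of 0.31 in the transition structure, a C3-C4 bond order of 1.51 and a C9-C3 bond order of 1.21.

Which partner supplies the charge? In the calculation, the methanethiolate has given up electron density at the saddle point, and the substrate has taken up electron density at the transition state.

Finally, the energies. For these, counting starts at the complex of the two partners, with gas-phase electronic energy. How high does the barrier lie? The calculation yields a 13.9 kcal/mol barrier. For the step as a whole, the computed figure is a 6.3 kcal/mol reaction energy between the two end minima. The start is one located arrangement of the partners, in one conformer, which need not be the lowest. The saddle point lies below the separated partners.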